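The exam question: trace `O=S(=O)(c1ccccc1)[N:9]=[N+:4]=[N-:7].C/[CH:3]=[CH:8]\CC#N>>C[C@H:3]1[N:9](S(=O)(=O)c2ccccc2)[N:4]=[N:7][C@H:8]1CC#N` along its path from the reactant end to the product end, and say where the transition state lies and how high the barrier is.

The reactant end holds two separate molecules. The azide `O=S(=O)(c1ccccc1)[N:9]=[N+:4]=[N-:7]` is a chain of three nitrogen atoms: N9 carries the sulfonyl group with its phenyl ring, N4 in the middle bears the formal positive charge, and N7 at the terminus bears the formal negative charge. In the alkene `C/[CH:3]=[CH:8]\CC#N`, C3 carries a methyl group, C8 carries the cyanomethyl group, and C3 and C8 share the double bond.

The drawing shows which bonds must change. Two bonds form, N9-C3 and N7-C8. C3-C8 drops to a single bond, and N9-N4 drops to a single bond. A ring of five atoms closes, made of C3, N9, N4, N7 and C8, with N4 and N7 lying between N9 and C8. In that ring the sulfonyl group stands on N9, the methyl group on C3 and the cyanomethyl group on C8. C3 and C8 are stereocentres in the product as drawn. The phenyl ring and the cyano group appear unaltered on both sides of the equation.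

The step drawn here, read from left to right, is a 1,3-dipolar cycloaddition of an azide to an alkene.

For the energies, barriers are counted from the complex of the two partners; unless something else is named they are given in electronic energy, in the gas phase, at B3LYP-D3(BJ)/def2-SVP. The bond orders are of Wiberg's kind, in the IAO basis and the charges are IAO charges.

The atoms to look at on the climb are N9 and C3 at one end of the azide chain, and N7 and C8 at the other. At 26% of the stretch of the path in which the bonds change the electronic energy at B3LYP-D3(BJ)/def2-SVP in the gas phase is 17.5 kcal/mol above the complex of the two partners, with N9-C3 at 2.33 Å (bond order 0.15), N7-C8 at 2.33 Å (0.18).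

Where does the transition state lie? The transition state lies at 43% of the stretch of the path in which the bonds change.

How high does it stand? The calculation gives a 19.8 kcal/mol barrier in electronic energy above the complex of the two partners at B3LYP-D3(BJ)/def2-SVP in the gas phase. Beside that barrier stands a 25.1 kcal/mol barrier in electronic energy above the complex of the two partners at ωB97M-V/def2-TZVP//B3LYP-D3(BJ)/def2-SVP in the gas phase.

How far have the bond changes come at the transition state? Judged by how far the bond changes have come at the transition state, 35% on average (under 40% early, over 60% late), the transition state is early; the per cent of the stretch says where it lies on the way, which is another measure. The path has a single stage.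

On the far side of the transition state, the pairs to read are again N9 with C3 and N7 with C8. At 75% of the stretch of the path in which the bonds change the electronic energy at B3LYP-D3(BJ)/def2-SVP in the gas phase is 8.4 kcal/mol above the complex of the two partners, with N9-C3 at 1.89 Å (bond order 0.65), N7-C8 at 1.73 Å (0.79). At 75% of that stretch the path is not yet at its end: the energy there lies 26.4 kcal/mol above the minimum at the product end of the path. Over the whole step the calculation finds a -18.0 kcal/mol reaction energy in electronic energy between the minima at the two ends of the path at B3LYP-D3(BJ)/def2-SVP in the gas phase.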